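`O=C[C@@H:6]1[NH:8][CH2:7]1`

Let us begin with what sits where. The reactant is a three-membered ring of one nitrogen and two carbons, with a formyl group on one of the carbons. The ring carbon that bears the formyl group is C6, and H6 sits on it as well. The other ring carbon is C7, a methylene end. The ring nitrogen is N8, bonded to both of them and carrying a hydrogen of its own. C6 and C7 are bonded to each other as well.

We write the whole change on the board as `O=C[C@@H:6]1[NH:8][CH2:7]1>>[O-]C=[C+:6][NH:8][CH3:7]`.

Now we compare the two sides of the arrow. On the right the ring is gone. C7 is a methyl group on N8, and C6 has only N8 and the old formyl carbon as neighbours. N8 stays bonded to both C6 and C7, so the chain now runs from C6 through N8 to C7. C6 is drawn there with a formal positive charge, and the oxygen with a formal negative charge. So C7-H6 forms, C6-H6 is lost and C6-C7 breaks: one bond forms and two break. No base or second partner is drawn, so H6 must pass from one ring carbon to the other within the one molecule.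

What would one expect from these drawings alone? The forecaster reasoned that the ring would start to open ahead of everything else. From the structures one would expect the path to begin with C6-C7 lengthening and H6 moving into a bridging position. The loss of C6-H6 should belong to that opening stretch, and C7-H6 should close only at the end. That would make C6-H6 the earlier change of the two. The forecaster pictured a path in two stages, with ring cleavage and hydride departure in the first and hydride landing with charge reorganisation in the second. The forecaster reasoned that a charge-separated product would lie high above the reactant. The transition state should then resemble that product closely, and it should therefore come late. The forecaster reasoned that a hydride shift coupled to carbon-carbon cleavage would be costly without outside help.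

Now we walk along the path and take these questions as we come to them. Barriers are counted from the minimum at the reactant end of the path; unless something else is named they are given in electronic energy, in the gas phase, at B3LYP-D3(BJ)/def2-SVP. Bond orders are Wiberg bond orders in the IAO basis. The stretch in which the bonds change is one part of the path, so its points are places on the way and nothing more.

One stop on the climb lets us see how H6 stands between the two carbons. What do we look at there? The distance from H6 to each carbon, the ring bond, and the bond orders beside them. 23% into the stretch of the path in which the bonds change, the electronic energy at B3LYP-D3(BJ)/def2-SVP in the gas phase stands at 65.7 kcal/mol above the minimum at the reactant end of the path; C7-H6 is 1.49 Å long (bond order 0.19), C6-H6 is 1.18 Å long (0.72), C6-C7 is 1.77 Å long (0.69).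

Where on this stretch does the saddle point come? The transition state comes at 48% of the stretch of the path in which the bonds change. The blind forecast that the transition state would be late holds: judged by how far the bond changes have come, the transition state is late.

How high is it? The height of that saddle point comes out as a 78.9 kcal/mol barrier in electronic energy above the minimum at the reactant end of the path at B3LYP-D3(BJ)/def2-SVP in the gas phase. Beside it we set a 77.1 kcal/mol barrier in electronic energy above the minimum at the reactant end of the path at ωB97M-V/def2-TZVP//B3LYP-D3(BJ)/def2-SVP in the gas phase. For the height, the blind forecast of 58.0 kcal/mol for the barrier in electronic energy above the minimum at the reactant end of the path at B3LYP-D3(BJ)/def2-SVP in the gas phase came out 20.9 kcal/mol too low.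

Now the three bonds, each in turn, and how they move against one another. C6-H6 reaches half of its change at 34% of the stretch of the path in which the bonds change, and C7-H6 reaches half of its change at 36% of that stretch. On the ring side, C6-C7 reaches half of its change at 38% of that stretch. What of the two bonds to H6 at the saddle point itself? At the transition state, C6-H6 and C7-H6 are about equally far along. Turning to their sequence along the path, the blind forecast that C6-H6 would change before C7-H6 along the path stays open: the calculation does not settle it. And the profile as a whole? The forecast that the path would run in two stages does not hold: the path has a single stage.

We go on over the saddle point and take one more look at H6 and at the ring bond C6-C7, the same three entries as before. 50% into the stretch of the path in which the bonds change, the electronic energy at B3LYP-D3(BJ)/def2-SVP in the gas phase stands at 78.9 kcal/mol above the minimum at the reactant end of the path; C7-H6 is 1.16 Å long (bond order 0.72), C6-H6 is 1.59 Å long (0.20), C6-C7 is 1.88 Å long (0.34). At 50% of that stretch the path is not yet at its end: the energy there lies 59.3 kcal/mol above the minimum at the product end of the path. The step has a reaction energy of 19.6 kcal/mol in electronic energy between the minima at the two ends of the path at B3LYP-D3(BJ)/def2-SVP in the gas phase.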